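Before any energy is considered, the two partners can be read as drawn. In `COc1ccc([C:9]#[N+:6][O-:8])cc1` a para-methoxyphenyl ring sits on C9, which is triply bonded to N6. N6 bears a formal positive charge and carries O8, which bears a formal negative charge. The chain C9, N6, O8 thus has an aryl group at one end and an unsubstituted oxygen at the other. In `CO[C:4]#[CH:1]` a methoxy group sits on C4, the other alkyne carbon, C1, carries a hydrogen, and a triple bond joins the two.

Two orientations are open from these same molecules, and each closes a five-membered ring. On the path named substituted carbon at oxygen, `COc1ccc([C:9]#[N+:6][O-:8])cc1.CO[C:4]#[CH:1]>>COc1ccc(-[c:9]2[n:6][o:8][c:4](OC)[cH:1]2)cc1`, C9-C1 forms and O8-C4 forms. The methoxy group of `COc1ccc(-[c:9]2[cH:1][c:4](OC)[o:8][n:6]2)cc1` then stands on a ring carbon bonded to the ring oxygen, and C1 with its hydrogen is bonded to the aryl-bearing C9. On the path named substituted carbon at carbon, `COc1ccc([C:9]#[N+:6][O-:8])cc1.CO[C:4]#[CH:1]>>COc1ccc(-[c:9]2[n:6][o:8][cH:1][c:4]2OC)cc1`, C9-C4 forms and O8-C1 forms. Here `COc1ccc(-[c:9]2[n:6][o:8][cH:1][c:4]2OC)cc1` has the methoxy group on the ring carbon bonded to C9, and the hydrogen-bearing C1 is bonded to the ring oxygen. The two products are isomers, and both drawn triple bonds end up inside the ring.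

From these structures the forecaster reasoned that C9 would be the electrophilic end of the dipole and that O8 would be its nucleophilic end. It reasoned that the lone pair on the methoxy oxygen would push electron density onto C1, and that C4 would be left as the electron-poor end. The forecaster argued that C1 should bond to C9 and that C4 should bond to O8. The forecaster judged that the rival orientation would be a mismatched pairing of charges. The forecaster expected that the substituted carbon at oxygen path would have the lower barrier, and that the gap between the two barriers would be clear and not marginal.

Unless something else is named, an energy here is an electronic energy at ωB97M-V/def2-TZVP on geometries from B3LYP-D3(BJ)/def2-SVP in the gas phase and a barrier is counted from the separated molecules. On the ordering of the two paths, the blind forecast that the substituted carbon at oxygen path would have the lower barrier holds: the barrier in electronic energy above the separated molecules at ωB97M-V/def2-TZVP//B3LYP-D3(BJ)/def2-SVP in the gas phase on the substituted carbon at oxygen path, 13.6 kcal/mol, is lower than that on the substituted carbon at carbon path, 16.1 kcal/mol. The blind forecast of 4.0 kcal/mol for the gap by which the substituted carbon at oxygen path would lie below the other, both barriers taken in electronic energy above the separated molecules at ωB97M-V/def2-TZVP//B3LYP-D3(BJ)/def2-SVP in the gas phase, came out 1.5 kcal/mol too large, which counts as a hit.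

Stated directly, the barrier in electronic energy above the separated molecules at ωB97M-V/def2-TZVP//B3LYP-D3(BJ)/def2-SVP in the gas phase of the substituted carbon at carbon path lies 2.5 kcal/mol above that of the substituted carbon at oxygen path. In the calculation, the substituted carbon at oxygen path is favoured over the substituted carbon at carbon path, of the paths computed. A second pair of barriers stands beside these: the barrier in electronic energy above the separated molecules at B3LYP-D3(BJ)/def2-SVP in the gas phase on the substituted carbon at oxygen path, 8.6 kcal/mol, is lower than that on the substituted carbon at carbon path, 11.7 kcal/mol. On the product side, the reaction energy in electronic energy between the separate, relaxed molecules of the two sides at ωB97M-V/def2-TZVP//B3LYP-D3(BJ)/def2-SVP in the gas phase on the substituted carbon at carbon path, -86.5 kcal/mol, is higher than that on the substituted carbon at oxygen path, -94.2 kcal/mol.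

How do the two transition states compare? The charges are IAO charges and the bond orders are of Wiberg's kind, in the IAO basis, at B3LYP-D3(BJ)/def2-SVP. In both, the reacting atoms form a ring of five atoms: C9, N6, O8 and the two alkyne carbons. The transition state is early in both paths. One saddle point has C9-C1 at 2.18 Å and O8-C4 at 2.60 Å at the transition state of the substituted carbon at oxygen path, and its rival has C9-C4 at 2.22 Å and O8-C1 at 2.33 Å at the transition state of the substituted carbon at carbon path.

Charges on the reacting atoms come next. The two alkyne carbons of the substituted carbon at oxygen path show C1 with a charge of -0.33 e at the transition state of the substituted carbon at oxygen path and C4 with a charge of 0.19 e, beside C9 with a charge of 0.05 e. On the rival path the corresponding atoms show C1 with a charge of -0.28 e at the transition state of the substituted carbon at carbon path and C4 with a charge of 0.11 e, beside C9 with a charge of 0.03 e. Attention now turns to O8, the atom that takes a new bond on both paths. The two saddle points stand side by side here: the charge on O8 at the transition state of the substituted carbon at oxygen path, -0.38 e, is more negative than that at the transition state of the substituted carbon at carbon path, -0.30 e. Does the charge on O8 at the transition state go along with the barrier here?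

In this pair the lower barrier in electronic energy above the separated molecules at ωB97M-V/def2-TZVP//B3LYP-D3(BJ)/def2-SVP in the gas phase goes with the more negative charge on O8 at the transition state.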